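`CC(=O)/[CH:9]=[N+:6](/C)[O-:4].CC(=O)O[CH:8]=[CH2:5]`

Start with what sits on the reacting atoms, and keep your eyes on the drawing. In the first partner, C9 carries an acetyl group and one hydrogen, and it is double-bonded to N6. N6 carries a methyl group as well as O4, with a formal plus charge on N6 and a formal minus charge on O4. In the second partner, C8 carries an acetoxy group and one hydrogen, and it is double-bonded to C5, a methylene end. Here is the reaction as drawn: `CC(=O)/[CH:9]=[N+:6](/C)[O-:4].CC(=O)O[CH:8]=[CH2:5]>>CC(=O)O[C@@H:8]1[O:4][N:6](C)[C@H:9](C(C)=O)[CH2:5]1`.

What do you have in front of you? You have a chain of three atoms, C9, N6 and O4, and a pair of carbons, C8 and C5. Which new bonds must appear? Read them off the product: two bonds form, C9-C5 and O4-C8. What becomes of the double bonds? C9-N6 drops to a single bond, and C5-C8 drops to a single bond. No bond breaks as drawn, and the formal charges on N6 and O4 are gone from the product.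

Where do the groups end up? The product has a ring of five atoms: O4, N6, C9, C5 and C8 in that order around the ring. The acetoxy group stands on C8, which is bonded to O4. The acetyl group stands on C9, which is bonded to N6. The methyl group stays on N6, and C5 is now the methylene between C8 and C9. Both C8 and C9 are drawn as stereocentres.

Now the saddle point of this step. There the reacting atoms form a ring of five atoms, and the calculation describes the arrangement as exo, with the carbonyl of the acetyl group on C9 turned s-trans to the C9-N6 bond. How high is this pass?

No structure was relaxed in a solvent: each number there rests on single points at the gas-phase geometries and is set against the gas phase; energies are electronic, at B3LYP-D3(BJ)/def2-SVP, the barrier counted from the complex of the two partners; 0.5 kcal/mol or less counts as about the same. The calculation gives this step a barrier of 18.1 kcal/mol in the gas phase. Acetonitrile lowers the barrier by 1.5 kcal/mol in the conductor-like model and lowers it by 1.5 kcal/mol in SMD. Toluene lowers the barrier by 0.8 kcal/mol in the conductor-like model and lowers it by 0.7 kcal/mol in SMD. Acetonitrile leaves the barrier 0.7 kcal/mol below where toluene leaves it, both in the conductor-like model. Charges are IAO charges. The labelled atoms are C9, N6 and O4 of the first partner and C8 and C5 of the second; at them C9-C5 and O4-C8 form, and C9-N6 and C5-C8 drop to a single bond. The labelled atoms bear 0.19 e less charge, whatever its sign, at the transition state than at the reactant end of the path. In every 100 steps computed alike whose labelled atoms bear over 0.10 e less charge, signs aside, at the transition state, acetonitrile in the conductor-like model lowers the barrier in 31, raises it in 32 and leaves it about the same in 37: this step belongs to the 31 with the lower barrier; in SMD acetonitrile lowers this step's barrier.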